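The forecaster could see the structures, the level, the medium and the list of bonds that change, and it could see no number from the calculation. You start from the same place. Here is the step as drawn: `C[C:5]1=[C:8](c2ccncc2)[CH2:6][N:2]=[N:1][CH2:3]1>>C[C:5]([C:8](c1ccncc1)=[CH2:6])=[CH2:3].[N:2]#[N:1]`. As drawn, from left to right, this step is a retro-Diels-Alder loss of dinitrogen from a 3,6-dihydropyridazine to a diene.

Begin by reading the drawing. The reactant is a six-membered ring holding two nitrogen atoms. Going round it, you meet C5, C8, C6, N2, N1 and C3. C5 carries the methyl group and C8 carries the pyridyl group. Which bonds have to change? Two bonds break, C6-N2 and C3-N1, and the two nitrogen atoms leave as dinitrogen. N1-N2, a double bond in the ring, ends up as the triple bond of that small molecule. C6-C8 rises to a double bond, and C5-C3 rises to a double bond. The ring's other double bond is C8-C5, and it drops to a single bond.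

What can you reason from that drawing alone? The forecaster reasoned that dinitrogen would be an exceptionally stable leaving fragment and that the diene would be conjugated. The step should therefore be strongly downhill. A step of that kind should have an early transition state, with the breaking bonds stretched only in part. The forecaster argued that the methyl and pyridyl groups stood on the central double bond and not on the breaking bonds. The two carbon-nitrogen bonds should therefore stretch alike. The stability of the leaving dinitrogen should also ease the barrier. It guessed one figure for that barrier and one shared figure for the two stretched bonds.

Now turn to the calculation. We need energies next, and what follows is electronic energy at ωB97M-V/def2-TZVP on geometries from B3LYP-D3(BJ)/def2-SVP in the gas phase wherever nothing else is named, with each barrier counted from the reactant at its lowest located minimum. Across the whole step, the calculation gives a reaction energy of -34.7 kcal/mol in electronic energy between the separate, relaxed molecules of the two sides at ωB97M-V/def2-TZVP//B3LYP-D3(BJ)/def2-SVP in the gas phase. How high is the climb on the way there? With the saddle point and the minima on both sides kept as optimised at B3LYP-D3(BJ)/def2-SVP, the barrier in electronic energy above the reactant at its lowest located minimum in the gas phase comes to 11.5 kcal/mol at B3LYP-D3(BJ)/def2-SVP, 13.4 kcal/mol at M06-2X/6-311+G(d,p), 14.0 kcal/mol at M06-2X/6-31G(d), 14.2 kcal/mol at PBE0-D3(BJ)/def2-TZVP and 14.5 kcal/mol at ωB97M-V/def2-TZVP. The blind forecast of 33.0 kcal/mol for the barrier in electronic energy above the reactant at its lowest located minimum at ωB97M-V/def2-TZVP//B3LYP-D3(BJ)/def2-SVP in the gas phase lies 18.5 kcal/mol over the calculated value.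

What about the geometry? Take the bond next to the carbon that bears the pyridyl group. The calculation has C6-N2 measuring 1.50 Å at the reactant end of the path, and then C6-N2 measuring 1.79 Å at the transition state. The forecast of 1.95 Å for C6-N2 is 0.16 Å longer than the calculated value. Now go to the other side of the ring, next to the carbon that bears the methyl group. Here the optimised structures have C3-N1 measuring 1.50 Å at the reactant end of the path, and then C3-N1 measuring 1.90 Å at the transition state. The forecast of 1.95 Å for C3-N1 is 0.05 Å longer than the calculated value and counts as a hit. Put the two bonds side by side and you see that C3-N1 at the transition state, 1.90 Å, is longer than C6-N2, 1.79 Å.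

Lengths are one view of the bonding, and bond orders are another. For those, and for the charges, the charges are IAO charges and the bond orders are of Wiberg's kind, in the IAO basis, at B3LYP-D3(BJ)/def2-SVP. How much bonding is left to the two nitrogen atoms? The bond order of C3-N1 at the transition state, 0.54, is smaller than that of C6-N2, 0.61. Between the nitrogen atoms themselves you find an N1-N2 bond order of 2.36 at the transition state. Along the carbon chain, the computed structure carries a C6-C8 bond order of 1.25, a C5-C3 bond order of 1.31 and a C8-C5 bond order of 1.46. And the charges? At one nitrogen you can set -0.09 e on N1 at the reactant end of the path beside -0.06 e on N1 at the transition state. At the carbon it parts from, you can set -0.19 e on C3 at the reactant end of the path beside -0.23 e on C3 at the transition state.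

How does the whole change run, and how far has it come at the top of the climb? Along the path the bonds change in one stage, with a synchronicity of 0.92 at the transition state. C6-N2 stands at 37% of its change in bond order at the transition state, and C3-N1 stands at 43% of its change in bond order. On average the two breaking bonds stand at 40% of their change in bond order. On where the transition state stands along the path, the blind forecast that the transition state would be early does not hold: this is a central transition state.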